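Methoxy groups stand on two of the reacting carbons in `CO/[CH:6]=[CH:7]/[CH:3]=[CH:9]/COC/[CH:1]=[CH:5]/OC>>CO[C@H:6]1[CH:7]=[CH:3][C@H:9]2COC[C@H:1]2[C@@H:5]1OC`, one on C6 and one on C5. The reacting carbons C9 and C1 each carry a methylene group, and these two methylene groups share one oxygen atom, so a chain of three atoms links C9 to C1. C7 and C3 carry hydrogen alone. The reactant is a single open-chain molecule with three carbon-carbon double bonds, each drawn trans. Two of them, C6-C7 and C3-C9, are conjugated across C7-C3; the third, C5-C1, stands at the other end of the chain that holds the oxygen atom. In the reaction two bonds form, C6-C5 and C9-C1. C6-C7, C3-C9 and C5-C1 each drop to a single bond, and C7-C3 rises to a double bond. The new six-membered ring holds C6, C7, C3, C9, C1 and C5, and the new five-membered ring holds C9, C1, the two methylene carbons and the oxygen atom. C6, C5, C9 and C1 each now bear four single bonds, and all four are stereocentres. We have computed 53 reactions of this reaction's class ourselves and counted them into a card (a summary in numbers, counted over reactions of one class); as drawn, each of them is an intramolecular Diels-Alder reaction; all of them start from a triene whose diene and alkene are joined by an ether tether; the card takes, of each reaction, the path that gives a cis ring fusion. Measured from the minimum at the reactant end of the path, every barrier here is an electronic energy at ωB97M-V/def2-TZVP//B3LYP-D3(BJ)/def2-SVP in the gas phase. The card's barriers have a median of 22.0 kcal/mol; eight of ten lie between 20.1 kcal/mol and 26.0 kcal/mol. On its own members, one left out at a time, the card's estimate errs by 2.1 kcal/mol on the mean and stays within two kcal/mol for 68% of them. For this reaction the estimate, the median of the other members, is 21.9 kcal/mol. Calculated, this reaction's barrier is 28.1 kcal/mol. Among the card's barriers this one lies over the upper end of the span that holds eight of ten. Estimate and calculation lie 6.2 kcal/mol apart, the estimate too low; on the mean the card errs by 2.1 kcal/mol, so this miss is the larger. Of the two forming bonds the card counts, in each reaction, the shorter and the longer; at the saddle point, eight of ten of the card's reactions show the shorter forming bond (C9-C1 here) at 2.12 Å to 2.23 Å; estimate 2.19 Å, calculation 2.15 Å; eight of ten of the card's reactions show the longer forming bond (C6-C5 here) at 2.26 Å to 2.42 Å; estimate 2.34 Å, calculation 2.27 Å.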